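Reactant end of the path: two separate molecules, and this is the step as drawn: `CS(=O)(=O)[N:7]=[N+:8]=[N-:3].CS(=O)(=O)/[CH:6]=[CH:5]/C>>CS(=O)(=O)[N:7]1[N:8]=[N:3][C@@H:5](C)[C@@H:6]1S(C)(=O)=O`. The step drawn here, read from left to right, is a 1,3-dipolar cycloaddition of an azide to an alkene.

Left of the arrow, the azide chain runs N7, N8, N3, with a methylsulfonyl group on N7. Formal charges: plus on N8, minus on N3. The alkene has its double bond between C6 and C5; C6 bears a second methylsulfonyl group and C5 a methyl group, drawn trans to each other. Right of the arrow stands a ring of five atoms: N7, N8, N3, C5, C6. Two of its bonds are new, N7-C6 and N3-C5. Each one links an end of the azide chain to an alkene carbon, and N8 in the middle takes no new bond. Note the pairing: the sulfonyl-bearing nitrogen N7 meets the sulfonyl-bearing carbon C6, and N3 meets the methyl-bearing C5. So the two sulfonyl groups end up on neighbouring ring atoms. N7-N8 drops to a single bond, and C6-C5 drops to a single bond. N8-N3 is drawn double on both sides of the arrow. The formal charges are gone from the ring.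

Two conventions for these notes, now that bond orders and energies come in. The charges are IAO charges and the bond orders are of Wiberg's kind, in the IAO basis. Also, unless the sentence names something else, read every energy as electronic energy at B3LYP-D3(BJ)/def2-SVP in the gas phase and every barrier as measured from the complex of the two partners.

The atom pairs to watch on the climb are N7 with C6 and N3 with C5. Once 24% of the stretch of the path in which the bonds change lies behind, the electronic energy at B3LYP-D3(BJ)/def2-SVP in the gas phase has come to 21.4 kcal/mol above the complex of the two partners; N7-C6 measures 2.33 Å (bond order 0.14), N3-C5 measures 2.32 Å (0.17).

Where does the transition state lie? The transition state lies at 45% of the stretch of the path in which the bonds change.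

How long are N7-C6 and N3-C5 at that point? Once 45% of the stretch of the path in which the bonds change lies behind, the electronic energy at B3LYP-D3(BJ)/def2-SVP in the gas phase has come to 24.7 kcal/mol above the complex of the two partners; N7-C6 measures 2.15 Å (bond order 0.31), N3-C5 measures 2.05 Å (0.40).

How high is the barrier? The calculation gives a barrier of 24.7 kcal/mol above the complex of the two partners, in electronic energy at B3LYP-D3(BJ)/def2-SVP in the gas phase. Beside it stands a barrier of 29.6 kcal/mol above the complex of the two partners, in electronic energy at ωB97M-V/def2-TZVP//B3LYP-D3(BJ)/def2-SVP in the gas phase.

How far have the two forming bonds come by the transition state? The two forming bonds have made 36% of their change in bond order at the transition state, on average: by that measure (under 40% early, over 60% late) it is early; where it lies on the way, in per cent of the stretch, is another measure. The path has a single stage.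

Next, look at N7-C6 and N3-C5 once more. Once 77% of the stretch of the path in which the bonds change lies behind, the electronic energy at B3LYP-D3(BJ)/def2-SVP in the gas phase has come to 12.1 kcal/mol above the complex of the two partners; N7-C6 measures 1.86 Å (bond order 0.69), N3-C5 measures 1.65 Å (0.83).

The point at 77% of that stretch is not the path's end: its energy stands 31.2 kcal/mol above the minimum at the product end of the path. The calculation assigns the step a -19.1 kcal/mol reaction energy between the minima at the two ends of the path, in electronic energy at B3LYP-D3(BJ)/def2-SVP in the gas phase.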